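On seeing `Clc1ccccc1-c1ccc[c:1]([N:8]=[N+:9]=[N-:4])[n:5]1>>Clc1ccccc1-c1ccc[c:1]2[n:8][n:9][n:4][n:5]12`, the forecaster thought of the lone pair of the ring nitrogen N5 attacking the terminal azide nitrogen N4.

As drawn, from left to right, this step is an azide-tetrazole ring closure.

What does the drawing itself settle? The reactant has a six-membered ring that holds one nitrogen, N5. Its neighbour C1 carries the azide chain of N8, N9 and N4. The carbon on the other side of N5 carries the chlorophenyl group, and that group is the same on both sides of the arrow. The one bond drawn as new is N5-N4. The product has a five-membered ring of four nitrogens and one carbon, fused to the six-membered ring.

What barrier should this closure have? The forecaster reasoned that the azide would have to turn toward N5 for the ring to close. It thought, probably mistakenly, that the lowest minimum would have the azide turned away from N5 (such azidopyridines normally prefer it turned toward the ring nitrogen), and hence that a barrier counted from there would include the cost of that turn. The forecaster argued that the chlorophenyl group would withdraw some electron density and make N5 a slightly poorer nucleophile. It expected the group to push the barrier up only slightly, since the group would stay clear of the forming bond. From these considerations the forecaster guessed one figure for the barrier.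

What should the transition state look like? The forecaster pictured a partly made N5-N4 bond, with the azide chain bent away from a straight line. It expected that bond to be long at that point compared with its final length. The forecaster concluded that the transition state would stand central on the path. It guessed one distance for N5-N4 at that point as well.

Does a saddle point link the two structures? The calculation locates one with a single imaginary frequency of 281i cm-1. Along the path the bonds change in one stage.

How high does it stand? The level is ωB97M-V/def2-TZVP//B3LYP-D3(BJ)/def2-SVP in the gas phase and the energies are given in electronic energy, unless something else is named; a barrier is counted from the reactant at its lowest located minimum. For this closure the calculation gives a barrier of 19.9 kcal/mol in electronic energy above the reactant at its lowest located minimum at ωB97M-V/def2-TZVP//B3LYP-D3(BJ)/def2-SVP in the gas phase. The blind forecast of 24.0 kcal/mol for the barrier in electronic energy above the reactant at its lowest located minimum at ωB97M-V/def2-TZVP//B3LYP-D3(BJ)/def2-SVP in the gas phase was 4.1 kcal/mol too high.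

What does the step deliver in energy? The step as a whole comes with a -3.3 kcal/mol reaction energy in electronic energy between the separate, relaxed molecules of the two sides at ωB97M-V/def2-TZVP//B3LYP-D3(BJ)/def2-SVP in the gas phase.

How long is the forming bond at the top of the path? The optimised structure there has N5-N4 measuring 1.97 Å at the transition state. The forecast of 2.05 Å for N5-N4 was 0.08 Å too long, which counts as a hit. The path closes with N5-N4 measuring 1.36 Å at the product end of the path.

One question remains: where on the path does the saddle point stand? The charges are IAO charges and the bond orders are of Wiberg's kind, in the IAO basis, at B3LYP-D3(BJ)/def2-SVP. The calculation assigns the ring nitrogen -0.33 e on N5 at the reactant end of the path and -0.19 e on N5 at the transition state. The azide end receives -0.14 e on N4 at the reactant end of the path and -0.09 e on N4 at the transition state. The computed structure at the saddle point has an N5-N4 bond order of 0.46, a C1-N8 bond order of 1.18 and an N9-N4 bond order of 2.07. N5-N4 stands at 38% of its change in bond order. The blind forecast that the transition state would be central does not hold: the saddle point is early.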